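In the substrate `C(Nc1[nH]c2c(cccc2)n1)CN(Cc1cccc(F)[c:8]1[O-:3])CC`, the anionic oxygen O3 sits on the ring carbon C8, and C8 lies between a ring carbon that bears fluorine and a ring carbon that bears the methylene group linked to the tertiary amine nitrogen. In the chloroacetamide `O=C(NC)[CH2:1][Cl:7]`, the methylene carbon C1 carries the chlorine atom Cl7 and stands next to the amide carbonyl group, whose nitrogen bears a methyl group. The product side holds `N(CCNc1[nH]c2c(cccc2)n1)(Cc1[c:8]([O:3][CH2:1]C(NC)=O)c(ccc1)F)CC` and `[Cl-:7]`. Comparing the two sides, O3-C1 forms and C1-Cl7 breaks. The formal negative charge sits on O3 in the substrate and on Cl7 in the chloride ion. The fluorine, the amine side chain and the amide group are drawn unchanged on both sides.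

In kind, the step is a halide displacement at carbon by an aryloxide.

Both reacting bonds meet at C1, and this raises the questions. How long are the two bonds at the transition state, and what angle do O3, C1 and Cl7 make there? The chloroacetamide has C1-Cl7 measuring 1.80 Å at the reactant end. The calculation places the atoms of the saddle point with 1.97 Å for O3-C1 and 2.28 Å for C1-Cl7 at the saddle point, and with an angle O3-C1-Cl7 of 178° in the transition structure. The product has O3-C1 at 1.44 Å at the product end of the path.

What do the bond orders add to these lengths? Here GFN2-xTB provided both the charges and the Wiberg bond orders. The two reacting bonds come out with a bond order of 0.38 for O3-C1 in the transition structure, beside a bond order of 0.44 for C1-Cl7. What of the bond that ties O3 to the ring? The same picture has a bond order of 1.24 for C8-O3. Which partner gives electrons to the other? The substrate has given up charge at the transition state, and the chloroacetamide has taken up charge at the saddle point.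

How high is the step, and how do its two sides compare? From here on, gas-phase free energy (low modes after Grimme, at 298 K and 1 atm) is meant, counted from the separated molecules, except where stated. The energies and structures rest on OrbMol v2, a neural network potential. This step has a barrier that comes to 18.6 kcal/mol. The balance of the step is a 15.4 kcal/mol reaction energy between the separate, relaxed molecules of both sides. The barrier is that of a single starting conformer. The potential approximates ωB97M-V with def2-TZVPD. The uphill reaction energy belongs to the gas phase, where nothing solvates the small halide ion; in a polar solvent such an alkylation as a rule runs downhill.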